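`C/[N:1]=[N+:4](\C)[N-:3]C(=O)CC#N.C[C:5]#[CH:8]`

We change one thing on the board: the group on C5. Two hydrogens of a methyl group give way to two fluorines, and `C#CC` becomes `C#CC(F)F`. The other partner, `C/[N:1]=[N+:4](\C)[N-:3]C(=O)CC#N`, stays as it is in both members, with its methyl groups on N1 and N4, the positive formal charge on N4, the negative one on N3, and the acyl chain with the cyano end on N3.

Now we locate the change relative to the reacting atoms. In `C/[N:1]=[N+:4](\C)[N-:3]C(=O)CC#N.FC(F)[C:5]#[CH:8]>>C[N:1]1[N:4](C)[N:3](C(=O)CC#N)[CH:8]=[C:5]1C(F)F` two bonds form, N1-C5 and N3-C8, and the five atoms N1, N4, N3, C8 and C5 close into a ring. In the drawn product, N1-N4 has dropped to a single bond and C5-C8 stands as a double bond. The varied group therefore sits directly on an atom that gains a bond, while C8 carries its hydrogen in both members.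

That leaves us with three questions on the board. What does the group do to the barrier? How do the two new bonds stand at each transition state? And where does each step end?

We begin with the energies, and here what follows is electronic energy at ωB97M-V/def2-TZVP on geometries from B3LYP-D3(BJ)/def2-SVP in the gas phase wherever nothing else is named, with each barrier counted from the separated molecules. From the methyl member to the difluoromethyl member the barrier in electronic energy above the separated molecules at ωB97M-V/def2-TZVP//B3LYP-D3(BJ)/def2-SVP in the gas phase goes down by 5.1 kcal/mol, from 13.5 kcal/mol to 8.4 kcal/mol.

Next we go inside the two transition states. When we speak of the progress of a bond, by bond order is meant the Wiberg bond order in the IAO basis, at B3LYP-D3(BJ)/def2-SVP. Where on the path do these saddle points lie? The transition state is early in both members.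

The group stands on C5. The bond to ask about next is therefore N1-C5, the one that this carbon receives. Then we turn to N3-C8, at the carbon that carries the hydrogen. How far has each come in the two members, and how evenly do they move? The two members are about the same in the mean share of their change in bond order that the two forming bonds have made, the share of its change in bond order that N1-C5 has made, the share of its change in bond order that N3-C8 has made and the synchronicity, all at the transition state.

Let us stay with the methyl member for a moment and set its two new bonds against each other. In its optimised saddle point, N3-C8 and N1-C5 are about equally far along at the transition state of the methyl member.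

We now go to the end of the step, where each member has its closed ring with the varied group on C5, beside N1. What does the calculation give for the whole step? There, the reaction energy in electronic energy between the separate, relaxed molecules of the two sides at ωB97M-V/def2-TZVP//B3LYP-D3(BJ)/def2-SVP in the gas phase for the difluoromethyl member, -64.8 kcal/mol, is lower than that for the methyl member, -60.8 kcal/mol.

One pair of barriers remains for us to write up, from the method that supplied the geometries: the barrier in electronic energy above the separated molecules at B3LYP-D3(BJ)/def2-SVP in the gas phase for the methyl member, 7.9 kcal/mol, is higher than that for the difluoromethyl member, 2.5 kcal/mol.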